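A: Begin with the drawing, `[H]/N=[C:1]1\C\[C:8]1=[N:7]\[C:4](C)=O`. It is a three-membered ring of C1, C8 and a methylene carbon. C1 carries an exocyclic imine with a hydrogen on its nitrogen. C8 carries an exocyclic double bond to N7, and N7 bears the acetyl group through its carbonyl carbon C4.

B: And the product?

A: `[H]/N=[C:1](\C[C:8]#[N:7])[C:4](C)=O`. The ring is gone. C8 and N7 make up a cyano group on the methylene carbon, and C4 sits on C1, next to the imine.

B: Then list the changes.

A: C1-C8 breaks. C4-N7 breaks. C4-C1 forms. In the drawing, the double bond between C8 and N7 becomes a triple bond.

B: C1, C8, N7 and C4, then. Is that a ring of four reacting atoms?

A: Yes, the four reacting atoms close a four-membered ring at the saddle point.

B: What would one expect of the acetyl shift from the structures alone?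

A: The forecaster pictured a nucleophilic acyl transfer. It reasoned that electron density should gather on C1 as the ring bond stretches, and that C1 would then attack the carbonyl carbon. The forecaster thought that such transfers should give C4 a tetrahedral-like arrangement. It expected the new bond to carbon to be substantially made while the old bond to nitrogen was only slightly stretched. In the forecaster's view N7 would be a good leaving group only once the triple bond to C8 was developing.

B: What are the distances at the saddle point?

A: The calculation gives 1.83 Å for C1-C8 and 1.82 Å for C4-N7 and 2.33 Å for C4-C1 at the transition state.

B: How does the breaking acyl bond stand against the forecast?

A: On that length: the forecast of 1.55 Å for C4-N7 is 0.27 Å shorter than the calculated value.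

B: And the forming one?

A: On the new bond: the forecast of 1.95 Å for C4-C1 is 0.38 Å shorter than the calculated value.

B: Distances are one thing. How far has each bond changed?

A: A definition is needed here: by bond order is meant the Wiberg bond order in the IAO basis, by charge the IAO charge, at B3LYP-D3(BJ)/def2-SVP on the data set's geometries. On the two bonds at C4: C4-N7 stands at 60% of its change in bond order at the transition state, and C4-C1 stands at 24% of its change in bond order.

B: That speaks to which of the two is further along.

A: On these two bonds: the blind forecast that C4-C1 would be further along than C4-N7 at the transition state does not hold: C4-N7 is further along than C4-C1 at the transition state.

B: What of the ring bond?

A: For the ring bond, C1-C8 stands at 60% of its change in bond order at the transition state. Set beside the new bond, at the transition state, C1-C8 is further along than C4-C1.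

B: And the ring bond beside the acyl bond to nitrogen, in bond order?

A: There the bond order of C1-C8 at the transition state, 0.41, and that of C4-N7, 0.45, are about the same.

B: Does the unit of C8 and N7 show its change?

A: The calculation gives a bond order of 2.24 for C8-N7 at the transition state.

B: Where does the charge sit in the four-membered ring?

A: The calculation finds C4 with a charge of 0.47 e and N7 with a charge of -0.28 e. The ring-bond atoms show C1 with a charge of -0.01 e and C8 with a charge of 0.23 e.

B: Averaged over the bonds, where is the saddle point?

A: As a mean, on average the three forming and breaking bonds stand at 48% of their change in bond order, and the transition state is central.

B: Now the height. What did the forecaster think?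

A: The forecaster reasoned that the opening of the small ring and the very stable product should help. It also thought that reorganising three bonds at once would cost something, and that the poor alignment of the acyl group with C1 would add to that.

B: State the convention before any energy.

A: For what comes next, unless something else is named, an energy here is an electronic energy at B3LYP-D3/TZVP in the gas phase, and a barrier is counted from the reactant as the data set optimised it on its own. The energies are the RGD1 data set's own, at B3LYP-D3/TZVP; the set assigned the saddle point to this reaction with a trained classifier and reports no path followed from it at a DFT level; bond orders and charges are ours, at B3LYP-D3(BJ)/def2-SVP on the data set's geometries. The data set lists this step in the opposite direction: the side told here as the reactant is the one that it lists as the product, and the barrier told here is counted from the data set's own energies of the saddle point and of that side.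

B: The barrier, then?

A: The calculation gives a barrier in electronic energy at B3LYP-D3/TZVP in the gas phase (above the reactant as the data set optimised it on its own) that comes to 55.0 kcal/mol.

B: Against the forecast?

A: On the barrier: the blind forecast of 27.0 kcal/mol for the barrier in electronic energy at B3LYP-D3/TZVP in the gas phase (above the reactant as the data set optimised it on its own) lies 28.0 kcal/mol under the calculated value.

B: How do the two sides compare?

A: The calculation gives a reaction energy of -44.3 kcal/mol in electronic energy at B3LYP-D3/TZVP in the gas phase (between the molecules of the two sides, each as the data set optimised it on its own).

B: And the way back?

A: For the back reaction the calculation gives a 99.2 kcal/mol reverse barrier in electronic energy at B3LYP-D3/TZVP in the gas phase (above the product as the data set optimised it on its own).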